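What does the barrier of this loss of sulfur dioxide read in two kinds of calculation on one set of geometries, and what should I allow for on a next step of this class?

Read the groups off the drawing, `C[C:5]1=[CH:8][CH2:10][S:4](=O)(=O)[CH2:2][CH:7]=[C:3]1c1ccncc1>>C/[C:5]([CH:8]=[CH2:10])=[C:3](\c1ccncc1)[CH:7]=[CH2:2].O=[S:4]=O`: S4 carries two oxygens as a sulfonyl group, and its two carbon neighbours are the methylene carbons C2 and C10. As drawn, from left to right, this step is a cheletropic loss of sulfur dioxide from a 2,7-dihydrothiepine 1,1-dioxide to a hexa-1,3,5-triene whose middle double bond is cis along the chain. In the triene that forms, the chain runs cis through the middle double bond, so the two other groups on that bond, one of them a methyl group, stand cis to each other; whether the bond is labelled E or Z depends only on the priority ranks of its groups.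

The seven-membered ring of the reactant runs S4, C2, C7, C3, C5, C8, C10 and back to S4. Beside the methylene carbons stand C7 and C8, each with one hydrogen. C3 carries a pyridine ring, joined through the carbon opposite the ring nitrogen, and C5 carries a methyl group. The ring has two double bonds, C3-C7 and C8-C5, and the single bond C5-C3 links them.

Two bonds break in this step, C10-S4 and C2-S4, and sulfur leaves with its two oxygens as `O=S=O`. C10-C8 rises to a double bond. C7-C2 rises to a double bond. C5-C3 rises to a double bond. C8-C5 drops to a single bond. C3-C7 drops to a single bond. In the open chain of `[CH2:10]=[CH:8]/[C:5](C)=[C:3](\[CH:7]=[CH2:2])c1ccncc1`, C3 now bears the pyridine ring and a vinyl group, and C5 bears the methyl group and a vinyl group.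

The geometries come from B3LYP-D3(BJ)/def2-SVP; the barriers, electronic energies in the gas phase, count from the reactant at its lowest located minimum. This step's barrier reads 37.1 kcal/mol at M06-2X/def2-TZVP and 40.1 kcal/mol at ωB97M-V/def2-TZVP, a move by +3.0 kcal/mol. Its class, 137 steps computed alike, has a median of +2.7 kcal/mol for that change, with eight of ten from +2.5 kcal/mol to +3.0 kcal/mol: this step lies at the upper edge of that span. What carries over to a next step computed alike is the barrier at M06-2X/def2-TZVP plus the class's median, with an allowance of 0.3 kcal/mol, as an estimate of the barrier at ωB97M-V/def2-TZVP: eight of ten or more of the steps counted came within the allowance. By themselves this step's two barriers differ by 3.0 kcal/mol; once the median is added the distance is 0.3 kcal/mol (the sum: 39.8 kcal/mol): within the allowance. The 137 steps counted include this step.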